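Exam question: for the step drawn below, how far along its path does the saddle point lie, how does that go with the reaction energy, and does this step go with its class?

The groups at the reacting atoms can be read off the reaction as drawn, `CC(C)[C@H:1](C(F)F)[C:4](=O)[CH:7]=[N+:3]=[N-:8]>>CC(C)[C@H:1](C(F)F)[CH:7]=[C:4]=O.[N:3]#[N:8]`. C1 is a stereocentre and carries one hydrogen, an isopropyl group and a difluoromethyl group. Its remaining bond goes to C4, the carbon of a ketone carbonyl group. The two fluorine atoms stand on the carbon attached to C1, and no fluorine stands on a reacting atom itself. C4 bears the carbonyl oxygen and sits between C1 and C7. C7 carries one hydrogen and is the carbon of the diazo group, joined to N3 by a double bond as drawn. N3 has the formal positive charge, and N8, the terminal nitrogen, has the formal negative charge. The reactant `CC(C)[C@@H](C(=O)C=[N+]=[N-])C(F)F` is an alpha-diazo ketone.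

The step drawn here, read from left to right, is a Wolff rearrangement.

Now follow the atoms from left to right. C1 starts on C4 and ends on C7: the C1-C7 bond forms and the C1-C4 bond breaks. The C7-N3 bond breaks as well, and N3 and N8 leave as dinitrogen, `[N:3]#[N:8]`. The N3-N8 link, drawn as a double bond in the reactant, is the triple bond of that molecule, and neither nitrogen has a formal charge any more. In the same step C4-C7, a single bond in the reactant, rises to a double bond. C4 keeps its oxygen and is the central carbon of the ketene `CC(C)[C@@H:1]([CH:7]=[C:4]=O)C(F)F`, with double bonds to C7 and to that oxygen. C7 keeps its hydrogen and now bears C1. The isopropyl and difluoromethyl groups stay on C1 and travel with it, and C1 is drawn as a stereocentre in the product too. In all, one bond forms and two break, while C4-C7 and N3-N8 stay between the same atoms.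

A bond's progress is the share made of its change in Wiberg bond order from end to end of the path; the energies, electronic, in the gas phase, at B3LYP-D3(BJ)/def2-SVP, count from the minimum at the reactant end of the path. The barrier comes to 42.8 kcal/mol, the reaction energy to -22.8 kcal/mol. The saddle point has C1-C7 at 2.23 Å (bond order 0.18), C1-C4 at 1.61 Å (bond order 0.77) and C7-N3 at 2.20 Å (bond order 0.21). At the saddle point the three forming and breaking bonds have come 40% of their way on the mean; its class, 90 steps computed alike, has a median of 40%, with eight of ten from 39% to 41%: this step lies at that median. Of these steps the half with a reaction energy of -23.2 kcal/mol or under has its saddle points at a median of 40%, the other half at 40%: within a point of each other: in this class the two halves do not part; this step is of the less downhill half. Beside two other classes computed alike, from the most downhill on, each with its median reaction energy and the median of how far the bonds have come at its saddle points: 405 steps of the kind a 1,3-dipolar cycloaddition of a sulfine (a thiocarbonyl oxide) to an alkyne: -57.5 kcal/mol, 30%; this step's own class, 90 steps: -23.2 kcal/mol, 40%; 128 steps of the kind a loss of dihydrogen from a five-membered ring (a 1,4-elimination across the ring): +10.1 kcal/mol, 47%. In this step's class the bonds have come within one point of the class's median in eight of ten or more of the steps: so much to allow for on a next step of the class. On the same geometries the more reliable ωB97M-V/def2-TZVP gives this step a barrier of 33.0 kcal/mol and a reaction energy of -33.4 kcal/mol. At ωB97M-V/def2-TZVP the median reaction energy for this step's class would be about -33 kcal/mol in place of -23.2 kcal/mol. At ωB97M-V/def2-TZVP the median reaction energy for the 1,3-dipolar cycloaddition of a sulfine to an alkyne would be about -50 kcal/mol in place of -57.5 kcal/mol.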